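The bonds to be made and broken can be read from the labels in `O=[N+]([O-])c1cccc(/[C:3]([CH:10]=[CH2:9])=[CH:11]/[CH:6]=[CH:5]\[CH3:4])c1>>O=[N+]([O-])c1cccc([C:3](=[CH:10]/[CH3:9])/[CH:11]=[CH:6]\[CH:5]=[CH2:4])c1`: H4-C9 forms and H4-C4 breaks.

As drawn, from left to right, this step is a [1,7]-sigmatropic hydrogen shift.

What is the carbon skeleton of the reactant? It is an open chain of seven carbons, in the order C4, C5, C6, C11, C3, C10, C9. Three double bonds, C5-C6, C3-C11 and C10-C9, alternate with single bonds along this chain.

What do the two end atoms carry? C4 is a methyl carbon, and H4 is one of its three hydrogens. C9 is a methylene end with two hydrogens. Each end atom bears hydrogens and one chain neighbour, C5 at C4 and C10 at C9.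

What sits along the chain? C3 bears a benzene ring with a nitro group meta to the point of attachment. C3 lies two bonds from C9 and four bonds from C4. C5, C6, C11 and C10 each carry one hydrogen. As drawn, C4 and C11 stand cis across the C5-C6 double bond. The benzene ring and the nitro group hold none of the bonds that change.

What is new in the product? C9 is now a methyl carbon holding the former H4, and C4 is a methylene end. C4-C5, C6-C11 and C3-C10 each rise to a double bond, while C5-C6, C11-C3 and C10-C9 each drop to a single bond. As drawn, C3 and C5 stand cis across C6-C11, and C9 and C11 stand cis across C3-C10. C3 still bears the ring.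

Geometries from B3LYP-D3(BJ)/def2-SVP; on them electronic energies in the gas phase, barriers from the reactant at its lowest located minimum. +2.1 kcal/mol: by so much this step's barrier moves from B3LYP-D3(BJ)/def2-SVP, 21.6 kcal/mol, to B3LYP-D3(BJ)/def2-TZVP, 23.7 kcal/mol. Its class, 151 steps computed alike, has a median of +2.1 kcal/mol for that change, with eight of ten from +1.8 kcal/mol to +2.7 kcal/mol: this step lies inside that span. The barrier at B3LYP-D3(BJ)/def2-SVP with the class's median added came within 0.6 kcal/mol of the barrier at B3LYP-D3(BJ)/def2-TZVP in eight of ten or more of these steps: allow for as much on a next step of the class. For this step too the sum came within the allowance: 23.7 kcal/mol, 0.0 kcal/mol from its barrier at B3LYP-D3(BJ)/def2-TZVP.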